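`[RhH2+:7]<-1<-2(<-[P:2](C)(C)CCC[P:6]1(C)C)(<-[CH:8](=[CH2:1]2)CN1C(=[O:3])C(=C(C(OCC)=O)C1)NC1CCCCC1)<-[OH:4]C>>[RhH+:7]<-1(<-[OH:4]C)([C@H:8](CN2C(C(=C(C2)C(OCC)=O)NC2CCCCC2)=[O:3])[CH3:1])<-[P:6](C)(CCC[P:2]1(C)C)C`

From the cyclohexyl ring at the far end, a secondary amine leads onto a lactam ring that holds the carbonyl O3 and whose ring alkene also carries an ethyl ester. The ring nitrogen sends a methylene link to C8, and C8 and C1 form the terminal alkene held side-on by Rh7. An arrow in the drawing shows a ligand atom that lends electrons to the metal, and neighbouring carbons with arrows are held side-on as one unit. At the start Rh7 carries bis(dimethylphosphino)propane and methanol. Rh7 also carries H7 and a further hydride. The whole bears a single positive charge in all, and the counterion was left out. What happens here is an insertion of an alkene into one rhodium-hydrogen bond of a cationic dihydride. At the start the alkene is already lined up with the bond from Rh7 to H7. OrbMol v2 (a neural network potential) supplied both energies and geometries. One arrangement of the ligands was computed. This is a single step of the cycle, from a complex taken as already formed.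

The forecaster, given the structures, the kind of step and a remark on the starting form but no number, read the metal as a crowded, saturated cation in which a hydride opposite a weak ligand was strongly activated (a mistake, as it is a strong donor opposite a hydride that weakens the metal-hydrogen bond) and little reorganisation was needed. H7 only had to slide onto C1 while C8 tightened into a metal-carbon sigma bond. The alkene, with its single alkyl branch, seemed a modest acceptor, yet the cationic high-valent metal made H7 mobile, the small methyl groups on phosphorus left room for the metal on the substituted carbon, and O3 perhaps offered some electrostatic help, all of which pointed to a low barrier. Trading a metal-hydrogen bond and a pi bond for a carbon-hydrogen bond and a metal-alkyl bond looked favourable, but the unsaturated product had lost the alkene donation and recovered it only partly through an agostic contact or the carbonyl, so the forecaster settled on moderate exothermicity. The saddle point was placed early to central, with Rh7-H7 stretching only modestly as the hydrogen kept substantial contact with the metal.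

OrbMol v2 approximates ωB97M-V/def2-TZVPD; a small network trained at this level on like steps corrected the electronic energies. Zero-point energy is not part of the electronic energies, while a hydrogen moves in this step. The scale is gas-phase electronic energy, from the first minimum. The path passes through a saddle point 2.6 kcal/mol above the start. The barrier belongs to a single starting conformer. The guess for the barrier, 8.0 kcal/mol, ended up 5.4 kcal/mol too high. The profile also gives a barrier that comes to 6.0 kcal/mol for the way back. The second minimum sits 3.4 kcal/mol below the first. On end minus start the forecaster named -7.0 kcal/mol, which is 3.6 kcal/mol too low. One barrier of the step, forward or back, lies near the method's error.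

C1-H7 forms while Rh7-H7 and Rh7-C1 turn into an agostic contact. C8-C1 is 1.42 Å at the saddle, against 1.38 Å in the first minimum and 1.50 Å in the second minimum. At the saddle point Rh7-C1 is 2.24 Å; it is 2.26 Å in the first minimum and 2.32 Å in the second minimum. Rh7-C8 is 2.17 Å in the transition structure and 2.08 Å in the second minimum. Rh7-P6 is 2.32 Å at the saddle point, against 2.36 Å in the first minimum and 2.23 Å in the second minimum. In the first minimum Rh7-P2 is 2.27 Å, at the transition state 2.31 Å, in the second minimum 2.36 Å. The angle C8-Rh7-H7 is about 100° in the first minimum, about 85° in the transition structure and 70° in the second minimum. The contact H4···O3 stays at 1.6 Å throughout. C1-H7 is 1.19 Å in the second minimum. No length is given for C1-H7 at the saddle, where the method is less sure. At the end H7 and C1 are held by Rh7 in an agostic contact, which the drawing omits. At the saddle point Rh7-H7 comes to 1.62 Å; it is 1.58 Å in the first minimum and 1.85 Å in the second minimum. The guess for Rh7-H7 at the saddle, 1.68 Å, came out 0.06 Å too long.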